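Which groups sit at the reacting atoms? The step as drawn is `[CH:6]#[N+:2][NH-:8].COC(=O)[C:4](CO)=[CH2:3]>>COC(=O)[C@@:4]1(CO)[NH:8][N:2]=[CH:6][CH2:3]1`. One reactant, `[CH:6]#[N+:2][NH-:8]`, is a chain of three atoms. C6 carries one hydrogen and a triple bond to N2, N2 carries the formal positive charge, and N8 at the other end carries one hydrogen and the formal negative charge. This chain has no other substituent. The other reactant, `COC(=O)[C:4](CO)=[CH2:3]`, has a carbon-carbon double bond between C3 and C4. C3 is a methylene end with two hydrogens. C4 carries both substituents of the alkene: a methyl ester group and a hydroxymethyl group.

Which atom joins which? The product settles that: `COC(=O)[C@@:4]1(CO)[NH:8][N:2]=[CH:6][CH2:3]1`. Its ring runs from C4 to N8, from N8 to N2, from N2 to C6, from C6 to C3, and from C3 to C4, so it has five atoms. C6 at one end of the chain is bonded to the methylene end C3, and N8 at the other end is bonded to C4, the carbon with the two substituents. Two bonds form in the same step: C6-C3 and N8-C4. C3-C4 drops to a single bond. C6-N2, a triple bond in the reactant, is a double bond in the product.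

What stays in place? No hydrogen changes its atom: N8 and C6 each hold their one hydrogen, and C3 holds its two. C4 holds the ester group and the hydroxymethyl group, and it now has four different neighbours.

What does the saddle point between these structures look like? At the saddle point the reacting atoms form a ring of five atoms.

How high is the barrier to reach it?

No structure was relaxed in a solvent: each number there rests on single points at the gas-phase geometries and is set against the gas phase; energies are electronic, at B3LYP-D3(BJ)/def2-SVP, the barrier counted from the complex of the two partners; 0.5 kcal/mol or less counts as about the same. The calculation finds a barrier of 6.9 kcal/mol in the gas phase for this step. Acetonitrile raises the barrier by 0.1 kcal/mol in the conductor-like model and raises it by 0.1 kcal/mol in SMD: both count as about the same as in the gas phase. Toluene raises the barrier by 0.1 kcal/mol in the conductor-like model and leaves it unchanged to the tenth of a kcal/mol in SMD: both count as about the same as in the gas phase. Between the two solvents in the conductor-like model the barrier differs by 0.0 kcal/mol, which counts as about the same.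

The charges are IAO charges. The labelled atoms are C6, N2 and N8 of the three-atom chain and C3 and C4 of the alkene; at them C6-C3 and N8-C4 form, C3-C4 drops to a single bond, and C6-N2 drops to a double bond. The labelled atoms bear 0.18 e less charge, whatever its sign, at the transition state than at the reactant end of the path. Of every 100 steps computed alike whose labelled atoms bear over 0.10 e less charge, signs aside, at the transition state, acetonitrile in the conductor-like model lowers the barrier in 30, leaves it about the same in 35 and raises it in 35: this step is one of the 35 with about the same barrier; in SMD acetonitrile leaves this step's barrier about the same.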